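Which bonds change in this rearrangement of an open-chain molecule, and how far, and which way, is its barrier corrected? The reaction as drawn is `C[C:4](N)([OH:6])[CH:2](C)[C:1](C)(C)C>>C[C:4](N)([CH:2](C)[OH:6])[C:1](C)(C)C`. In the reactant, C4 carries a methyl group, an amino group and a hydroxyl group, whose oxygen is O6; next to it stands C2 with a methyl group and one hydrogen, and C1, bound to C2, carries three methyl groups, which makes it the central carbon of a tert-butyl group. The steps of one class all share one pattern of changing bonds between the same elements; in this step a carbon-carbon bond forms, a carbon-oxygen bond forms, a carbon-carbon bond breaks and a carbon-oxygen bond breaks; the members are steps that start from one molecule, taken from two public data sets and computed anew. The sorting looks at the changing bonds and at which of them share an atom, at nothing beyond in the molecule; the members hold up to 10 non-hydrogen atoms. The reactant `C[CH:2]([C:1](C)(C)C)[C:4](C)(N)[OH:6]` is a neutral molecule of eight carbons, one nitrogen and one oxygen, with nitrogen and oxygen on the one carbon C4, and the product is an isomer of it. In this step C1-C2 breaks and C4-O6 breaks, while C4-C1 forms and C2-O6 forms. The reacting atoms are C1, C2, C4 and O6, and at the saddle point they form a ring of four atoms. New in the product `C[C:4](N)([CH:2](C)[OH:6])[C:1](C)(C)C` are the bonds C4-C1 and C2-O6: C4 now bears the tert-butyl group beside its amino and methyl groups, and C2 now bears the hydroxyl group beside its methyl group and its hydrogen. Measured from the minimum at the reactant end of the path, the two barriers share one level, B3LYP-D3(BJ)/def2-SVP in the gas phase, which also gave geometries and harmonic frequencies; in this class one molecule passes through the saddle point. The zero-point energy is the vibrational energy left at absolute zero; the saddle point's share less the starting point's is added to the electronic barrier. In electronic energy the barrier is 90.7 kcal/mol, with zero-point energy 85.5 kcal/mol: this step's correction comes to -5.2 kcal/mol. 92 steps of the class are counted: their median correction is -4.3 kcal/mol, and four of five run from -5.2 kcal/mol to -3.1 kcal/mol; this step's correction lies at the lower end of that range. With 4.3 kcal/mol taken off, the electronic barrier met the barrier with zero-point energy within 1.2 kcal/mol in at least four of five counted steps; the same serves for a further step of the class. What the median correction gives here, 86.4 kcal/mol, misses the computed 85.5 kcal/mol by 0.9 kcal/mol: inside the margin.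

How often such an estimate holds was counted on some computed cases of the class; for further cases it may hold less often.

B3LYP-D3(BJ)/def2-SVP puts this step's electronic barrier too low: on the same geometries ωB97M-V/def2-TZVP gives 98.0 kcal/mol.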